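For the step `CO[Si](OC)(OC)[C@@H:7]([O:1][CH:9]=[CH2:2])[CH:3]=[CH2:5]>>CO[Si](OC)(OC)/[CH:7]=[CH:3]\[CH2:5][CH2:2][CH:9]=[O:1]`, what barrier and what reaction energy does each of five levels of theory give, and how far does each barrier stand from the one at the level where the geometry was optimised?

C2-C5 has to form and O1-C7 has to break. O1 links the vinyl group of C9 and C2 to C7, which also bears the trimethoxysilyl group and the alkene of C3 and C5. In the same step C9-O1 rises to a double bond and C7-C3 rises to a double bond, while C2-C9 drops to a single bond and C3-C5 drops to a single bond. The product carries an aldehyde at C9 and keeps the trimethoxysilyl group on C7. As drawn, from left to right, this step is a Claisen-type [3,3]-sigmatropic rearrangement of an allyl vinyl or allyl aryl ether, sulfide or amine.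

The saddle point and the minima on both sides were optimised at B3LYP-D3(BJ)/def2-SVP in the gas phase. At the saddle point the reacting atoms form a ring of six atoms, in a boat shape. Every other level here is a single point on those structures. How high is the barrier at the level of the optimisation? What do the other levels give? What does each give for the reaction energy? And how large is each shift?

What follows is electronic energy at B3LYP-D3(BJ)/def2-SVP in the gas phase, with each barrier counted from the reactant at its lowest located minimum, wherever nothing else is named. The calculation finds a 24.4 kcal/mol barrier above the reactant at its lowest located minimum, in electronic energy at B3LYP-D3(BJ)/def2-SVP in the gas phase. The first single point yields a 23.4 kcal/mol barrier above the reactant at its lowest located minimum, in electronic energy at B3LYP-D3(BJ)/6-31G(d)//B3LYP-D3(BJ)/def2-SVP in the gas phase. Next comes a 29.1 kcal/mol barrier above the reactant at its lowest located minimum, in electronic energy at PBE0-D3(BJ)/def2-TZVP//B3LYP-D3(BJ)/def2-SVP in the gas phase. The third single point yields a 32.3 kcal/mol barrier above the reactant at its lowest located minimum, in electronic energy at M06-2X/6-311+G(d,p)//B3LYP-D3(BJ)/def2-SVP in the gas phase. The fourth brings a 31.3 kcal/mol barrier above the reactant at its lowest located minimum, in electronic energy at ωB97X-D/6-311+G(d,p)//B3LYP-D3(BJ)/def2-SVP in the gas phase.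

Now the step from end to end, with the levels in the same order. The optimisation level returns a reaction energy that comes to -22.5 kcal/mol between the reactant and the product, each at its lowest located minimum, in electronic energy at B3LYP-D3(BJ)/def2-SVP in the gas phase. The first single point returns a reaction energy that comes to -23.1 kcal/mol between the reactant and the product, each at its lowest located minimum, in electronic energy at B3LYP-D3(BJ)/6-31G(d)//B3LYP-D3(BJ)/def2-SVP in the gas phase. The second brings a reaction energy that comes to -21.6 kcal/mol between the reactant and the product, each at its lowest located minimum, in electronic energy at PBE0-D3(BJ)/def2-TZVP//B3LYP-D3(BJ)/def2-SVP in the gas phase. The third brings a reaction energy that comes to -20.5 kcal/mol between the reactant and the product, each at its lowest located minimum, in electronic energy at M06-2X/6-311+G(d,p)//B3LYP-D3(BJ)/def2-SVP in the gas phase. Last stands a reaction energy that comes to -23.5 kcal/mol between the reactant and the product, each at its lowest located minimum, in electronic energy at ωB97X-D/6-311+G(d,p)//B3LYP-D3(BJ)/def2-SVP in the gas phase.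

That leaves the shifts of the barrier, taken once more in this order. To begin, set against B3LYP-D3(BJ)/def2-SVP, B3LYP-D3(BJ)/6-31G(d)//B3LYP-D3(BJ)/def2-SVP moves the barrier, counted from the reactant at its lowest located minimum, by 1.0 kcal/mol: the two values count as about the same; both barriers are in electronic energy in the gas phase. Next in line, set against B3LYP-D3(BJ)/def2-SVP, PBE0-D3(BJ)/def2-TZVP//B3LYP-D3(BJ)/def2-SVP raises the barrier, counted from the reactant at its lowest located minimum, by 4.7 kcal/mol; both barriers are in electronic energy in the gas phase. Then, set against B3LYP-D3(BJ)/def2-SVP, M06-2X/6-311+G(d,p)//B3LYP-D3(BJ)/def2-SVP raises the barrier, counted from the reactant at its lowest located minimum, by 7.9 kcal/mol; both barriers are in electronic energy in the gas phase. Finally, set against B3LYP-D3(BJ)/def2-SVP, ωB97X-D/6-311+G(d,p)//B3LYP-D3(BJ)/def2-SVP raises the barrier, counted from the reactant at its lowest located minimum, by 6.9 kcal/mol; both barriers are in electronic energy in the gas phase.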